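`C[C:5]1(C)[O:3][CH:7]=[C:6]1c1ccccc1>>C[C:5](C)=[C:6](c1ccccc1)[CH:7]=[O:3]`

`C[C:5]1(C)[O:3][CH:7]=[C:6]1F>>C[C:5](C)=[C:6](F)[CH:7]=[O:3]`

The two reactions shown share their class: either one, taken from left to right as drawn, is a four-electron ring opening of a 2H-oxete.

The single change between the two structures is the group on C6: a phenyl ring in the phenyl member, a fluorine atom in the fluoro member. On the left-hand side of each reaction stands a four-membered ring of one oxygen and three carbons. The ring atoms are, in order, O3, C5, C6 and C7; C5 bears two methyl groups, C7 bears a hydrogen, and C6-C7 is drawn as a double bond. On the right-hand side of each reaction stands an open chain with C5, C6, C7 and O3 in a row. In both members O3-C5 breaks, C5-C6 rises to a double bond, O3-C7 rises to a double bond, and C6-C7 drops to a single bond. The changed group sits on C6, an atom whose bonds to C5 and C7 both change, and next to C5, the carbon end of the bond that breaks. On the left-hand side C6 is the ring carbon between C5 and C7; on the right-hand side it is the middle carbon of the chain, joined by the double bond to C5 and the single bond to C7.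

For both members the reaction energy is taken between the reactant and the product, each at its lowest located minimum, right-hand side less left-hand side; reaction energies are ranked with their signs, the more negative being the lower, and not ranked at 1.0 kcal/mol or less apart; reactants and products keep their gas-phase structures, and the solvent model is applied to these in a single-point calculation; what is compared throughout is the electronic reaction energy at B3LYP-D3(BJ)/def2-SVP. The phenyl member has a reaction energy of -19.2 kcal/mol in the gas phase, the fluoro member one of -32.5 kcal/mol; the difference comes to 13.3 kcal/mol, and the lower value belongs to the fluoro member. The phenyl member's reaction energy in a conductor-like polarizable continuum model of acetonitrile amounts to -19.4 kcal/mol, the fluoro member's to -33.0 kcal/mol; the two differ by 13.6 kcal/mol, with the fluoro member the lower. The fluoro member's reaction energy less the phenyl member's equals the energy of an exchange on paper, in which the fluoro member's reaction runs forwards and the phenyl member's backwards. From the gas phase to the conductor-like model of acetonitrile, -0.2 kcal/mol is the shift of the phenyl member's reaction energy and -0.5 kcal/mol that of the fluoro member's; the difference between the two changes by 0.3 kcal/mol, from -13.3 kcal/mol to -13.6 kcal/mol. In this class, where 368 pairs of 264 reactions are counted, a reaction energy shifts by 1.0 kcal/mol in the median, a difference by 0.6 kcal/mol (sizes only); eight in ten differences change by 1.1 kcal/mol at most; a lower member can be named in the gas phase in 303 pairs: in the conductor-like model of acetonitrile the same member is lower in 289, the other in none, and the call is too close in 14; that count includes this pair. For one more pair from the class, take the difference in the conductor-like model of acetonitrile to be its value in the gas phase: within 1.1 kcal/mol of that value eight times out of ten; in 289 of the 303 ranked pairs the lower member stays the same; the 0.6 kcal/mol of a difference compares with 1.0 kcal/mol for a reaction energy on its own: larger, though not double; the 1.1 kcal/mol reflects how the differences scatter, not how accurate the continuum model is. This pair's own difference changes by 0.3 kcal/mol between the two settings, within the rule's 1.1 kcal/mol; the fluoro member stays the lower member, in the gas phase and in the conductor-like model of acetonitrile.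

How often such an estimate holds was counted on some computed cases of the class; for further cases it may hold less often.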